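In `C[N:8]([SiH3:7])[C:4](c1ccc(Cl)cc1)=[O:5]>>C/[N:8]=[C:4](\c1ccc(Cl)cc1)[O:5][SiH3:7]`, the left side shows an amide: the carbonyl carbon C4 carries a phenyl ring with chlorine para to C4 and is double-bonded to O5, while the amide nitrogen N8 carries a methyl group and the silyl group with Si7 as well as C4. As drawn, from left to right, this step is a 1,3-shift of a silyl group from nitrogen to oxygen. One molecule stands on each side, and the two molecules have the same atoms. In the reactant, Si7 bears three hydrogens and has N8 as its one neighbour that is not hydrogen, and O5 is bonded to C4 alone. The product on the right is a silyl imidate, in which C4 is bonded to the chlorinated aryl ring, to N8 and to O5. The new bond on the product side is Si7-O5, between the silicon and the former carbonyl oxygen. Si7-N8 is gone. N8-C4 rises to a double bond, and C4-O5 drops to a single bond. O5 goes from one neighbour to two, linking C4 to Si7, and N8 goes from three neighbours to two, C4 and the methyl carbon. Across the double bond, the drawing places the methyl group trans to O5 and cis to the aryl ring. Neither side carries a formal charge.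

A reaction energy is the difference between the reactant and the product, each at its lowest located minimum; one set of geometries, optimised at B3LYP-D3(BJ)/def2-SVP, serves both levels; the energies are electronic, in the gas phase. At B3LYP-D3(BJ)/def2-SVP this step's reaction energy is 4.7 kcal/mol; at B3LYP-D3(BJ)/def2-TZVP it is 3.1 kcal/mol; the shift is -1.6 kcal/mol. Among the 198 steps counted for this class, the shift has its median at -1.7 kcal/mol; -2.3 kcal/mol to -1.5 kcal/mol holds eight of ten; this step is among those counted and lies inside that span. For a further step in this class, take 1.7 kcal/mol off the value at B3LYP-D3(BJ)/def2-SVP, and the result estimates its reaction energy at B3LYP-D3(BJ)/def2-TZVP, give or take 0.6 kcal/mol, that span's farthest reach from its median; it is the shift's spread that the margin measures: how near either level comes to the true value is another matter. For this step the rule yields 4.7 kcal/mol less 1.7 kcal/mol, that is 3.0 kcal/mol; the value computed at B3LYP-D3(BJ)/def2-TZVP is 3.1 kcal/mol, a gap of 0.1 kcal/mol, inside the margin.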